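In the reactant `N#[C:9][CH2:1]/[C:3](N)=[N:5]/O` the methylene carbon C1 carries the cyano carbon C9 and is joined to C3. C3 also bears an amino group and is doubly bonded to N5, and N5 carries a hydroxyl group. The product `N#[C:9][N:5](O)[C:3](N)=[CH2:1]` has the cyano group on N5, next to that hydroxyl group, and C1 has become a terminal methylene end.

Which bonds must change? C1-C9 breaks and N5-C9 forms. C1-C3 rises to a double bond, while C3-N5 drops to a single bond. The reacting atoms C1, C3, N5 and C9 form a ring of four atoms at the transition state.

What would one expect from the structures alone? The forecaster pictured the cyano group crossing from carbon to nitrogen over a single bridged saddle, and it thought that nothing pointed to an intermediate. The forecaster reasoned that a strong carbon-carbon bond would have to stretch before the new bond to nitrogen could compensate, so the old bond should change ahead of the new one. The forecaster thought the amino group would push electron density toward N5, while the hydroxyl group should make that nitrogen a poorer nucleophile. The barrier was therefore expected to be costly but still reachable for a shift of this kind. The forecaster judged the product to be the less stable side, so the transition state should lie toward the product.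

Before the path is followed, two conventions are needed. For the energies, barriers are counted from the minimum at the reactant end of the path; unless something else is named they are given in electronic energy, in the gas phase, at B3LYP-D3(BJ)/def2-SVP. For the bonds, by bond order is meant the Wiberg bond order in the IAO basis, by charge the IAO charge.

Where do the two bonds to C9 stand at a point near the reactant end? In the calculation, at 26% of the stretch of the path in which the bonds change the electronic energy at B3LYP-D3(BJ)/def2-SVP in the gas phase is 42.2 kcal/mol above the minimum at the reactant end of the path, with N5-C9 at 1.86 Å (bond order 0.27), C1-C9 at 1.53 Å (0.97).

How does the path run as a whole? The blind forecast that the path would run in one stage holds: the path runs in one stage.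

What does the top of the path cost? The saddle point corresponds to a barrier in electronic energy above the minimum at the reactant end of the path at B3LYP-D3(BJ)/def2-SVP in the gas phase that comes to 64.2 kcal/mol. A single-point energy on the same geometry yields a barrier in electronic energy above the minimum at the reactant end of the path at ωB97M-V/def2-TZVP//B3LYP-D3(BJ)/def2-SVP in the gas phase that comes to 68.9 kcal/mol. On the height, the blind forecast of 45.0 kcal/mol for the barrier in electronic energy above the minimum at the reactant end of the path at B3LYP-D3(BJ)/def2-SVP in the gas phase lies 19.2 kcal/mol under the calculated value.

Where on the path does that top lie? The computed path shows that the transition state comes at 69% of the stretch of the path in which the bonds change. As to its position, the blind forecast that the transition state would be late holds: judged by how far the bond changes have come, the transition state is late.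

Do the two bonds to C9 change one by one? N5-C9 reaches half of its change at 47% of the stretch of the path in which the bonds change, and C1-C9 reaches half of its change at 67% of that stretch. The sequence: the blind forecast that C1-C9 would change before N5-C9 along the path has the numbers leaning against it: they put N5-C9 ahead, though not by enough on every measure for a firm call.

What remains is to look at C9 and its two partners just past the saddle, on the product side. There, at 74% of the stretch of the path in which the bonds change the electronic energy at B3LYP-D3(BJ)/def2-SVP in the gas phase is 63.6 kcal/mol above the minimum at the reactant end of the path, with N5-C9 at 1.44 Å (bond order 0.94), C1-C9 at 2.02 Å (0.39).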